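`[CH2:8]=[CH:1][O-:5].CO[C:2](=O)/[CH:6]=[CH:9]/c1ccco1`

Notes on the enolate and the furan ester. Start with what sits where. C8 is a methylene end, double-bonded to C1, and C1 carries O5 with the negative charge. On the other partner, C9 carries one hydrogen and a furan ring and is double-bonded to C6. C6 is joined to C2, the carbonyl carbon of the methyl ester group.

The reaction as drawn: `[CH2:8]=[CH:1][O-:5].CO[C:2](=O)/[CH:6]=[CH:9]/c1ccco1>>CO/[C:2]([O-])=[CH:6]\[C@H:9](c1ccco1)[CH2:8][CH:1]=[O:5]`.

C8-C9 forms, and no bond breaks as drawn. C1-O5 rises to a double bond and C8-C1 drops to a single bond. C9-C6 drops to a single bond and C6-C2 rises to a double bond. In the product, C2 holds the negative oxygen and the methoxy group.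

As drawn, from left to right, this step is a Michael addition of an enolate or phenolate through carbon.

The forecaster judged the ester-activated alkene a moderate acceptor. It reasoned that the furan ring on C9 would feed electron density into the conjugated system and raise the barrier. It also reasoned that the polar continuum would solvate the anion of the reactant better than the transition state with its charge spread over the forming bond. That should add to the barrier as well. The forecaster expected a real barrier above the separated partners.

For the energy of the step, the forecaster reasoned that trading a pi bond for a new sigma bond would be favorable in itself. It argued that moving the charge from an aldehyde enolate into a less stable ester enolate would cost energy, and that losing the furyl-acrylate conjugation would cost energy too. It expected a step that runs downhill.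

Now the calculation. Unless something else is named, barriers are counted from the separated molecules and given in electronic energy, in a conductor-like polarizable continuum model of dimethyl sulfoxide, at ωB97M-V/def2-TZVP//B3LYP-D3(BJ)/ma-def2-SVP (with p functions on hydrogen); the geometries were optimised in that medium too.

The saddle point has a barrier that comes to 10.3 kcal/mol in electronic energy above the separated molecules at ωB97M-V/def2-TZVP//B3LYP-D3(BJ)/ma-def2-SVP (with p functions on hydrogen) in a conductor-like polarizable continuum model of dimethyl sulfoxide. On the height of this climb, the blind forecast of 11.0 kcal/mol for the barrier in electronic energy above the separated molecules at ωB97M-V/def2-TZVP//B3LYP-D3(BJ)/ma-def2-SVP (with p functions on hydrogen) in a conductor-like polarizable continuum model of dimethyl sulfoxide proved 0.7 kcal/mol too high, which counts as a hit.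

Next, the kinds of energy. Zero-point energy brings a barrier that comes to 11.1 kcal/mol in electronic energy with zero-point energy above the separated molecules at ωB97M-V/def2-TZVP//B3LYP-D3(BJ)/ma-def2-SVP (with p functions on hydrogen) in a conductor-like polarizable continuum model of dimethyl sulfoxide. Enthalpy comes with a barrier that comes to 10.8 kcal/mol in enthalpy above the separated molecules at ωB97M-V/def2-TZVP//B3LYP-D3(BJ)/ma-def2-SVP (with p functions on hydrogen) in a conductor-like polarizable continuum model of dimethyl sulfoxide.

The free energy of activation is the difference in Gibbs free energy between the saddle point and the separated molecules, at a chosen temperature and standard state.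

With the harmonic treatment, the step has a barrier that comes to 22.4 kcal/mol in free energy (harmonic, 1 atm) above the separated molecules at ωB97M-V/def2-TZVP//B3LYP-D3(BJ)/ma-def2-SVP (with p functions on hydrogen) in a conductor-like polarizable continuum model of dimethyl sulfoxide. The Grimme treatment of the low modes gives a barrier that comes to 23.3 kcal/mol in free energy (low modes after Grimme, 1 atm) above the separated molecules at ωB97M-V/def2-TZVP//B3LYP-D3(BJ)/ma-def2-SVP (with p functions on hydrogen) in a conductor-like polarizable continuum model of dimethyl sulfoxide. Back with harmonic modes, the molar standard state brings a barrier that comes to 20.5 kcal/mol in free energy (harmonic, 1 M) above the separated molecules at ωB97M-V/def2-TZVP//B3LYP-D3(BJ)/ma-def2-SVP (with p functions on hydrogen) in a conductor-like polarizable continuum model of dimethyl sulfoxide. The Grimme low modes at the molar standard state give a barrier that comes to 21.4 kcal/mol in free energy (low modes after Grimme, 1 M) above the separated molecules at ωB97M-V/def2-TZVP//B3LYP-D3(BJ)/ma-def2-SVP (with p functions on hydrogen) in a conductor-like polarizable continuum model of dimethyl sulfoxide.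

Last, where the step leads. The path ends with a -7.8 kcal/mol reaction energy in electronic energy between the minima at the two ends of the path at ωB97M-V/def2-TZVP//B3LYP-D3(BJ)/ma-def2-SVP (with p functions on hydrogen) in a conductor-like polarizable continuum model of dimethyl sulfoxide. The geometry method has a -2.6 kcal/mol reaction energy in electronic energy between the minima at the two ends of the path at B3LYP-D3(BJ)/ma-def2-SVP (with p functions on hydrogen) in a conductor-like polarizable continuum model of dimethyl sulfoxide. The two sides also show a -9.2 kcal/mol reaction energy in electronic energy between the separate, relaxed molecules of the two sides at ωB97M-V/def2-TZVP//B3LYP-D3(BJ)/ma-def2-SVP (with p functions on hydrogen) in a conductor-like polarizable continuum model of dimethyl sulfoxide. The blind forecast of -9.0 kcal/mol for the reaction energy in electronic energy between the separate, relaxed molecules of the two sides at ωB97M-V/def2-TZVP//B3LYP-D3(BJ)/ma-def2-SVP (with p functions on hydrogen) in a conductor-like polarizable continuum model of dimethyl sulfoxide proved 0.2 kcal/mol too high, which counts as a hit.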